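Which bonds have to break in `COC(=O)[C:3]1=[C:5](c2ccccn2)[N:10](C)[C:2](=[O:6])[C:4]1=[O:1]>>COC(=O)[C:3](/[C:5](c1ccccn1)=[N:10]/C)=[C:4]=[O:1].[C-:2]#[O+:6]`, and which others change their order, among the labelled atoms N10, C2, C4, C3 and C5?

The step drawn here, read from left to right, is a loss of carbon monoxide from a pyrrole-2,3-dione to an imidoylketene.

Let us take the bonds one at a time. The two bonds that break are N10-C2 and C2-C4, both of them ending at C2, and the drawing shows no new bond forming between atoms that were apart. The reactant is a five-membered ring made of N10, C2, C4, C3 and C5, with a double bond between C3 and C5. C2 carries O6 and C4 carries O1, each as a carbonyl oxygen. N10 bears a methyl group, C3 bears a methyl ester group through the ester carbon, and C5 bears a pyridine ring, bonded through the ring carbon next to the pyridine nitrogen.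

With both bonds cut, C2 leaves with O6 as carbon monoxide, drawn with a formal minus charge on C2 and a formal plus charge on O6. C2-O6 is drawn double in the reactant and triple in this small molecule. The other product is an open chain. In that chain N10-C5 rises to a double bond. C3-C5 drops to a single bond. C4-C3 rises to a double bond, and C3, C4 and O1 make up the ketene end of the chain, with C4 bonded to two atoms, C3 and O1. N10 is bonded to two carbons, C5 and its methyl carbon.

Each barrier stands above the reactant at its lowest located minimum; all barriers rest on electronic energies from B3LYP-D3(BJ)/def2-SVP; the geometries are those optimised in the gas phase, and a solvent model enters by single-point energies on them. This step has a barrier of 46.7 kcal/mol in the gas phase and one of 51.1 kcal/mol in a conductor-like polarizable continuum model of acetonitrile, and the shift is +4.4 kcal/mol. Across the 245 steps counted in this class, this change of medium moves the barrier by +5.1 kcal/mol in the median; +4.0 kcal/mol to +6.0 kcal/mol covers eight of ten steps; this step, itself counted, lies within that span. As for a further step of this class, to get the barrier in the conductor-like model of acetonitrile, add 5.1 kcal/mol to the one in the gas phase; the margin that goes with the estimate is 1.1 kcal/mol, the farthest that the span runs from its median; the margin is as wide as the shift scatters in the class and says nothing of a model's accuracy. This step's barrier by the rule is 46.7 kcal/mol plus 5.1 kcal/mol, which is 51.8 kcal/mol; computed in the conductor-like model of acetonitrile, the barrier is 51.1 kcal/mol, and that leaves 0.7 kcal/mol, inside the margin; had nothing been added, 4.4 kcal/mol would lie between the two.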